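Start with what is drawn: `O/[N:5]=[CH:6]\O.C[CH2:7]C>>C[CH:7](C)[CH:6](O)[NH:5]O`.

The forecaster thought at once of a four-center addition of a carbon-hydrogen bond across the carbon-nitrogen double bond, all in one transition state with no intermediate. It reasoned that the central carbon of the alkane had no activating group to offer. The forecaster pictured C7, H7, N5 and C6 forced into a nearly square arrangement. It argued that the hydrogen would have to travel between two atoms standing apart in that arrangement. The forecaster judged that this geometry and poor orbital overlap would make the barrier the main difficulty of the step. The hydroxyl groups on C6 and N5 should help only slightly, and the forecaster reasoned that a neutral alkane would leave the saving small. The forecaster expected the carbon-carbon bond to be far from formed at the transition state. It reasoned that carbon-carbon bond formation would trail in a four-center step. The hydrogen should be well on its way to N5 by then. The forecaster concluded that the transition state would be central.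

What has to be known to test all this? Three things: how high the step stands, how long the changing bonds are, and how the transition state looks. First, who is who. Partner A is `C[CH2:7]C`, which bears C7 and H7, and partner B is `O/[CH:6]=[N:5]\O`, which bears N5 and C6. Then what the drawing itself fixes. C7 carries two methyl groups, C6 a hydroxyl group and N5 another. Two bonds form, C7-C6 and H7-N5, and C7-H7 breaks, while C6-N5 drops to a single bond. The four atoms C7, H7, N5 and C6 make up the ring of the transition state.

The drawing leaves open how much energy the step needs and whether anything stops on the way. Does the path pause anywhere between its two ends? The path runs in one stage. An energy means little until one knows how it is counted. The level is M06-2X/def2-TZVP//B3LYP-D3(BJ)/def2-SVP in the gas phase and the energies are given in electronic energy, unless something else is named; a barrier is counted from the complex of the two partners. How high is the saddle point, and how much does its height depend on the functional? Keeping the structures of the saddle point and of the minima on both sides as B3LYP-D3(BJ)/def2-SVP gave them, the barrier in electronic energy above the complex of the two partners in the gas phase is 90.3 kcal/mol at B3LYP-D3(BJ)/def2-SVP, 91.3 kcal/mol at ωB97M-V/def2-TZVP and 90.7 kcal/mol at M06-2X/def2-TZVP. The blind forecast of 52.0 kcal/mol for the barrier in electronic energy above the complex of the two partners at M06-2X/def2-TZVP//B3LYP-D3(BJ)/def2-SVP in the gas phase was 38.7 kcal/mol too low.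

How do the two ends of the path compare? Between them stands a reaction energy of -2.1 kcal/mol in electronic energy between the minima at the two ends of the path at M06-2X/def2-TZVP//B3LYP-D3(BJ)/def2-SVP in the gas phase. And what does each molecule pay for the geometry of the saddle point? The electronic distortion energy of partner A at B3LYP-D3(BJ)/def2-SVP in the gas phase, 42.9 kcal/mol, is larger than that of partner B, 19.7 kcal/mol.

Energies leave the geometry open. Where do the atoms stand? The optimised structure has C7-C6 measuring 2.10 Å at the transition state. The forecast of 2.15 Å for C7-C6 was 0.05 Å too long, which counts as a hit. The yardstick is C7-C6 measuring 1.55 Å at the product end of the path. The hydrogen's destination needs the same two measurements. The computed structure has H7-N5 measuring 1.35 Å at the transition state. The forecast of 1.35 Å for H7-N5 was exactly right, which counts as a hit. Its yardstick is H7-N5 measuring 1.02 Å at the product end of the path. And the bond being given up? The path holds C7-H7 measuring 1.10 Å at the reactant end of the path and C7-H7 measuring 1.51 Å at the transition state.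

A distance says where atoms are. What is needed next is how much bond is there. The bond orders are of Wiberg's kind, in the IAO basis and the charges are IAO charges, at B3LYP-D3(BJ)/def2-SVP. The saddle point carries a C7-C6 bond order of 0.36 at the transition state, an H7-N5 bond order of 0.33 and a C7-H7 bond order of 0.22. Between C6 and N5 stands a C6-N5 bond order of 1.10. Has charge shifted on the atoms of the transfer? The moving hydrogen appears as H7 with a charge of 0.12 e at the reactant end of the path and H7 with a charge of 0.31 e at the transition state. The receiving atom appears as N5 with a charge of -0.19 e at the reactant end of the path and N5 with a charge of -0.37 e at the transition state.

How far has each bond come? C7-C6 has covered 38% of the way to its product bond order, and H7-N5 has covered 36% of the way to its product bond order. C7-H7 has covered 76% of the way to its product bond order. At the transition state, C7-C6 and H7-N5 are about equally far along. At the transition state, C7-C6 is less advanced than C7-H7, and C7-H7 is further along than H7-N5 at the transition state. On average the three forming and breaking bonds stand at 50% of their change in bond order at the transition state. That leaves the look of the saddle point as a whole: the blind forecast that the transition state would be central holds: the saddle point is central.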